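`N#CC[N:9]=[N+:6]=[N-:7].c1coc(C[C:5]#[CH:8])n1`

What does trading the cyanomethyl group on N9 for a methylsulfonyl group do to the barrier of this ring closure?

I start with the drawing. The cyanomethyl member runs `N#CC[N:9]=[N+:6]=[N-:7].c1coc(C[C:5]#[CH:8])n1>>N#CC[n:9]1[n:6][n:7][cH:8][c:5]1Cc1ncco1`. The methylsulfonyl member brings the azide `CS(=O)(=O)[N:9]=[N+:6]=[N-:7]` to the same alkyne, `C#CCc1ncco1`.

Now I read off the bonds. Two bonds form, N9-C5 and N7-C8. The product carries a new five-membered ring. C5 holds the methylene link to the partner's ring, and C8 holds the hydrogen. N7 is the terminal nitrogen of the azide, two bonds away from N9. The varied group sits directly on N9, an atom that gains a bond. The alkyne partner stays identical in both reactions.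

That leaves me with three questions. Does the barrier move, and which way? Does the change show at N9-C5, the bond at the substituted nitrogen, or at N7-C8, at the other end of the azide? Where does each reaction end? I take them in turn.

I need my ground rules before any energy. The setting, unless another is named: electronic energy, ωB97M-V/def2-TZVP//B3LYP-D3(BJ)/def2-SVP, the gas phase, with a barrier measured from the separated molecules.

The barrier comes first. Going from the cyanomethyl member to the methylsulfonyl member raises the barrier in electronic energy above the separated molecules at ωB97M-V/def2-TZVP//B3LYP-D3(BJ)/def2-SVP in the gas phase by 1.4 kcal/mol, from 15.4 kcal/mol to 16.8 kcal/mol.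

Next I open up each transition state, one bond at a time. The bond orders are of Wiberg's kind, in the IAO basis, at B3LYP-D3(BJ)/def2-SVP. I begin at the atom that carries the change, with N9-C5. The two members are about the same in the N9-C5 distance, the mean share of their change in bond order that the two forming bonds have made and the synchronicity, all at the transition state.

I move to the other end of the azide and to N7-C8. N7-C8 at the transition state of the methylsulfonyl member, 2.11 Å, is shorter than that bond at the transition state of the cyanomethyl member, 2.15 Å.

Now I set the two new bonds of each member side by side. N7-C8 at the transition state of the cyanomethyl member, 2.15 Å, is shorter than N9-C5, 2.22 Å. How far has each of them come there? N7-C8 and N9-C5 are about equally far along at the transition state of the cyanomethyl member. I turn to the other member. N7-C8 at the transition state of the methylsulfonyl member, 2.11 Å, is shorter than N9-C5, 2.22 Å.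

Where on the path do these saddle points sit? The transition state is early in both members.

That settles the bonds, and I go to the end of the step. The reaction energy in electronic energy between the separate, relaxed molecules of the two sides at ωB97M-V/def2-TZVP//B3LYP-D3(BJ)/def2-SVP in the gas phase for the cyanomethyl member, -77.6 kcal/mol, is lower than that for the methylsulfonyl member, -69.6 kcal/mol.

I take one last look at the pair of barriers. The barrier in electronic energy above the separated molecules at B3LYP-D3(BJ)/def2-SVP in the gas phase for the cyanomethyl member, 8.1 kcal/mol, and that for the methylsulfonyl member, 7.7 kcal/mol, are about the same.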